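`C/[N+:2]([CH2-:9])=[CH:7]\C#N.FC(F)(F)[CH:1]=[CH2:3]`

Both reactions start from the same molecule, `[CH2-:9]/[N+:2](C)=[CH:7]/C#N`, with a methyl group on N2, a cyano group on C7 and a methylene end at C9. Both use the same two reacting carbons of an alkene, C1 and C3. In both, two bonds form in the same step: C7-C1 and C9-C3. The C1-C3 and N2-C7 double bonds each drop to a single bond.

One thing differs, the group on C1. In `[CH2:3]=[CH:1]C(F)(F)F` it is a trifluoromethyl group, in `[CH2:3]=[CH:1]C` a methyl group. C1 gains a bond, the one to C7, and the varied group stands directly on that atom.

A careful reader has several things to settle here. Does the exchange change the barrier, and by how much? Does it touch C7-C1 alone, or C9-C3 as well? What happens to the charge on C1, and on C3?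

The barrier comes first, and it needs a convention: energies are given in electronic energy at ωB97M-V/def2-TZVP//B3LYP-D3(BJ)/def2-SVP in the gas phase, unless something else is named, and a barrier is counted from the separated molecules. Each member's transition state is the endo one; the exo paths are not compared here. In the calculation, going from the methyl member to the trifluoromethyl member lowers the barrier in electronic energy above the separated molecules at ωB97M-V/def2-TZVP//B3LYP-D3(BJ)/def2-SVP in the gas phase by 3.2 kcal/mol, from 3.1 kcal/mol to -0.1 kcal/mol.

That number says nothing yet about the structures at the saddle point, and they have to be inspected member by member. For the terms used there, the charges are IAO charges and the bond orders are of Wiberg's kind, in the IAO basis, at B3LYP-D3(BJ)/def2-SVP. On position along the path, the transition state is early in both members. How far have the two new bonds come? The two forming bonds have made 28% of their change in bond order on average at the transition state of the methyl member, and the two forming bonds have made 23% of their change in bond order on average at the transition state of the trifluoromethyl member.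

An average can hide an uneven pair, so the next question is how evenly C7-C1 and C9-C3 change. The synchronicity at the transition state of the methyl member, 0.89, is larger than that at the transition state of the trifluoromethyl member, 0.83.

Then the atom that carries the group. What charge sits on C1? The charge on C1 at the transition state of the methyl member, -0.13 e, is more positive than that at the transition state of the trifluoromethyl member, -0.23 e. And what sits on C3, its partner in the double bond? The charge on C3 at the transition state of the trifluoromethyl member, -0.28 e, is more positive than that at the transition state of the methyl member, -0.32 e. The two carbons of the other molecule remain to be checked, and there the two members are about the same in the charge on C7 and the charge on C9, all at the transition state.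

Where does the step end? The reaction energy in electronic energy between the separate, relaxed molecules of the two sides at ωB97M-V/def2-TZVP//B3LYP-D3(BJ)/def2-SVP in the gas phase for the methyl member, -63.6 kcal/mol, and that for the trifluoromethyl member, -63.8 kcal/mol, are about the same.

One check remains: does the effect on the barrier depend on the method? At the level of the geometries, the barrier in electronic energy above the separated molecules at B3LYP-D3(BJ)/def2-SVP in the gas phase for the trifluoromethyl member, -4.4 kcal/mol, is lower than that for the methyl member, -0.3 kcal/mol.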